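On seeing `[H]/N=[C:3](/[O:1][CH:6]=O)[O:2][CH3:9]`, the forecaster thought of a thermal fragmentation in which the molecule would fall apart into three small fragments in a single motion. The drawn reaction is `[H]/N=[C:3](/[O:1][CH:6]=O)[O:2][CH3:9]>>[O:2]=[CH2:9].N=[C:3]=[O:1].O=[CH2:6]`. H9 leaves the methoxy carbon C9 and ends on the formyl carbon C6, and the reacting atoms H9, C9, O2, C3, O1 and C6 close a ring of six atoms at the transition state. As drawn, C9-H9, C3-O2 and C6-O1 break, and C6-H9 forms.

The forecaster reasoned that two bonds between heavy atoms would have to be cleaved where an ester pyrolysis cleaves one. It argued that the hydrogen would be delivered to the carbon of a carbonyl group, whereas the oxygen end was thought to be the natural acceptor. The forecaster judged that the imino nitrogen would offer little push toward the cumulene, and mistakenly took the methyl hydrogens to be unactivated, although they are α to an oxygen. From these features the forecaster expected a high barrier. Against them the forecaster assumed a driving force from the making of two carbonyl groups, one of them part of a cumulene, so that the transition state should be balanced between reactant and products. The migrating hydrogen was expected to lie roughly midway, with the new bond to C6 expected to be stretched beyond its final length. The bond from C6 to O1 should, in the forecaster's view, be elongated past a normal single bond while remaining short of complete cleavage. The forecaster concluded that the transition state would be central.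

The geometry comes before the energy. In the optimised structures the hydrogen starts from a C9-H9 distance of 1.10 Å at the reactant end of the path and is found at the saddle point with a C9-H9 distance of 1.39 Å at the transition state. Toward its new partner the saddle point shows a C6-H9 distance of 1.29 Å, against a C6-H9 distance of 1.12 Å at the product end of the path. On this length, the blind forecast of 1.40 Å for C6-H9 at the transition state is 0.11 Å longer than the calculated value and counts as a hit. The link between the central carbon and the methoxy oxygen goes from a C3-O2 distance of 1.34 Å at the reactant end of the path to a C3-O2 distance of 1.71 Å at the transition state. The link at the formyl carbon has a C6-O1 distance of 1.36 Å at the reactant end of the path and a C6-O1 distance of 1.95 Å at the transition state. The forecast of 1.80 Å for C6-O1 is 0.15 Å shorter than the calculated value and counts as a hit.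

How far each bond has come is a matter of bond orders, and here the charges are IAO charges and the bond orders are of Wiberg's kind, in the IAO basis, at B3LYP-D3(BJ)/def2-SVP. For the hydrogen transfer, C9-H9 stands at 58% of its change in bond order at the transition state, and C6-H9 stands at 57% of its change in bond order. For the heavy-atom bonds, C3-O2 stands at 53% of its change in bond order, while C6-O1 stands at 72% of its change in bond order. The remaining two bonds of the ring show a C9-O2 bond order of 1.37 and a C3-O1 bond order of 1.46. Over the whole set, on average the four forming and breaking bonds stand at 60% of their change in bond order. Regarding the place of the saddle point on the path, the blind forecast that the transition state would be central holds: the saddle point is central.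

There remains the height of the saddle point. For the energies, the level is M06-2X/def2-TZVP//B3LYP-D3(BJ)/def2-SVP in the gas phase and the energies are given in electronic energy, unless something else is named; a barrier is counted from the minimum at the reactant end of the path. The fragmentation has a reaction energy in electronic energy between the minima at the two ends of the path at M06-2X/def2-TZVP//B3LYP-D3(BJ)/def2-SVP in the gas phase that comes to 21.0 kcal/mol. Two further functionals were applied to the same geometries: on the geometries optimised at B3LYP-D3(BJ)/def2-SVP, the saddle point's and those of the minima on both sides, the barrier in electronic energy above the minimum at the reactant end of the path in the gas phase comes to 64.5 kcal/mol at B3LYP-D3(BJ)/def2-SVP, 71.6 kcal/mol at ωB97M-V/def2-TZVP and 74.2 kcal/mol at M06-2X/def2-TZVP. For the climb itself, the blind forecast of 50.0 kcal/mol for the barrier in electronic energy above the minimum at the reactant end of the path at M06-2X/def2-TZVP//B3LYP-D3(BJ)/def2-SVP in the gas phase lies 24.2 kcal/mol under the calculated value.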